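The bonds that have to be made and broken stand in this drawing: `COC(=O)[c:8]1[n:4][n:6][n:2](C(OC)OC)[n:1]1>>COC(=O)[C:8]#[N+:1][N-:2]C(OC)OC.[N:4]#[N:6]`. The step drawn here, read from left to right, is a loss of dinitrogen from a 2-substituted tetrazole to a nitrile imine.

Two bonds break, C8-N4 and N2-N6, and no bond forms between atoms that are apart in the reactant. The reactant is a neutral five-membered ring of one carbon and four nitrogens, running from C8 to N4, N6, N2 and N1 and back to C8. C8 carries a methyl ester group, attached through its carbonyl carbon. N2 carries a carbon that bears one hydrogen and two methoxy groups. The break at C8-N4 and the break at N2-N6 cut N4 and N6 out of the ring as a pair, and they leave as dinitrogen, with N6-N4 drawn as a triple bond. The other product is an open chain. C8 has two nitrogen neighbours in the ring and one in the chain, and C8-N1 is drawn there as a triple bond. N2 likewise keeps one nitrogen neighbour, N1. The chain bears a formal positive charge on N1 and a formal negative charge on N2.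

The geometries are those optimised in the gas phase, and a solvent model enters by single-point energies on them; the level is B3LYP-D3(BJ)/def2-SVP throughout, and the kind of energy is electronic; as its zero a barrier has the reactant at its lowest located minimum. For this step the calculation gives a barrier of 38.8 kcal/mol in the gas phase and of 40.9 kcal/mol in a conductor-like polarizable continuum model of toluene, and the shift is +2.1 kcal/mol. Looking at all 274 counted steps of this class, the median of the shifts is +1.7 kcal/mol, and +0.6 kcal/mol to +2.0 kcal/mol is the span of eight in ten; this step belongs to those counted and lies above that span. With a further step of the class in view, the class's rule gives that step's barrier in the conductor-like model of toluene as the one in the gas phase plus 1.7 kcal/mol, the margin being 1.1 kcal/mol (so far does the span reach from its median); the margin is as wide as the shift scatters in the class and says nothing of a model's accuracy; the margin of this class is larger than half of its median shift (1.1 kcal/mol against 1.7 kcal/mol): in eight of ten counted steps the barrier shifts the same way, by +0.6 kcal/mol at one end and +2.0 kcal/mol at the other. Carried out on this step, the rule gives 38.8 kcal/mol plus 1.7 kcal/mol, that is 40.5 kcal/mol, and the calculation in the conductor-like model of toluene has 40.9 kcal/mol; the gap, 0.4 kcal/mol, lies inside the margin; without the 1.7 kcal/mol of the rule the gap is 2.1 kcal/mol; a step past the span's end nearer the median may still be inside the margin, which goes by the longer side.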